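`CC(C)c1cccc([C:10]2=[CH:7][C:1](=[O:8])[C:2](=[O:5])[O:9]2)c1`

Bonds to make between atoms that start out unbonded: none. Bonds to break: O9-C2 and C2-C1, in `CC(C)c1cccc([C:10]2=[CH:7][C:1](=[O:8])[C:2](=[O:5])[O:9]2)c1>>CC(C)c1cccc([C:10]([CH:7]=[C:1]=[O:8])=[O:9])c1.[C-:2]#[O+:5]`.

As drawn, from left to right, this step is a loss of carbon monoxide from a furan-2,3-dione to an alpha-oxoketene.

The left side is one molecule, built around a five-membered ring of C10, C7, C1, C2 and O9. O9 is the one ring oxygen, and it links C2 to C10. C1 and C2 are neighbouring ring carbons, and each carries an oxygen outside the ring through a double bond: O8 on C1, O5 on C2. C7 bears the one hydrogen on the ring and is double-bonded to C10. C10 carries the one substituent of the ring, a phenyl ring joined through a single bond, with an isopropyl group meta to that point of attachment. None of the carbons of the phenyl ring or the isopropyl group has a label, and their bonds stand outside the list of changes.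

The right side is two molecules. O9-C2 breaks, and the ring is open at its oxygen. C2-C1 breaks, and C2 departs with O5 as carbon monoxide. C2-O5 is a double bond on the left and a triple bond on the right, drawn with a formal negative charge on C2 and a formal positive charge on O5.

In the open chain, O9-C10 rises to a double bond, C7-C10 drops to a single bond, and C1-C7 rises to a double bond. C10 now bears the phenyl ring, C7 and O9 as a ketone carbon. C7 keeps its hydrogen, and C1 has two double bonds, one to C7 and one to O8.

B3LYP-D3(BJ)/def2-SVP for energies, geometries and harmonic frequencies alike, an ideal gas at 298.15 K and 1 atm; in this class one molecule passes through the saddle point, and barriers count from the reactant at its lowest located minimum. From electronic to Gibbs free energy a barrier adds three changes: zero-point energy, thermal enthalpy, and entropy times minus the temperature. In electronic energy 28.9 kcal/mol, in free energy 23.2 kcal/mol: this reaction's correction comes to -5.7 kcal/mol. The entropy term alone comes to -3.6 kcal/mol: a single molecule keeps its translation and nearly all its rotation on the way to the saddle point. Four in five of 313 counted reactions of the class show a correction from -4.5 kcal/mol to -3.2 kcal/mol, median -4.0 kcal/mol; here it lies under that range. What to try on a further reaction of the class: take off 4.0 kcal/mol, allow a margin of 0.8 kcal/mol; at least four cases in five stayed inside that. Here: 28.9 kcal/mol less 4.0 kcal/mol leaves 24.9 kcal/mol, against 23.2 kcal/mol computed: 1.7 kcal/mol apart, outside the margin.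

How often such an estimate holds was counted on some computed cases of the class; for further cases it may hold less often.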